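I start from the drawing: `C[C@]1([N+](=O)[O-])C[C@H:2]2[CH:1]=[N:7][C@@H:5]1[N:9]=[N:4]2>>C[C@]1([N+](=O)[O-])C[CH:2]=[CH:1][N:7]=[CH:5]1.[N:4]#[N:9]`. C2 and C5 are the bridgeheads, and each carries one hydrogen. C2 holds N4, C1 and a methylene group. C5 holds N9, N7 and a quaternary carbon. That quaternary carbon bears a methyl group and a nitro group, so both groups stand one atom away from C5. The methylene group links the quaternary carbon to C2. C1 and N7 form the imine bridge, and N4 and N9 form the azo bridge. Three two-atom bridges join the bridgeheads, so every ring of the cage has six atoms.

The step drawn here, read from left to right, is a retro-Diels-Alder loss of dinitrogen from the bicyclic adduct of an azine and an alkene.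

The two bonds that break are C2-N4 and N9-C5. N4 and N9 leave as `N#N`. What stays is the six-membered ring `C[C@@]1([N+](=O)[O-])[CH:5]=[N:7][CH:1]=[CH:2]C1`. In that ring C2-C1 rises to a double bond and C5-N7 rises to a double bond, while N7-C1 drops to a single bond.

Now I set down the blind forecast. The forecaster reasoned that radical-like character at C2 and C5 would spread through C1 and N7 and lower the barrier. The forecaster judged that the barrier would lie below that of a saturated azo compound. It also expected that barrier to lie above that of a step ending in a fully unsaturated ring. The forecaster argued that the triple bond of dinitrogen and two new conjugated double bonds would make the step strongly downhill. It reasoned that the quaternary carbon would keep the new ring from full unsaturation.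

I need my footing for the numbers. For everything below, energies are given in electronic energy at ωB97M-V/def2-TZVP//B3LYP-D3(BJ)/def2-SVP in the gas phase, unless something else is named, and a barrier is counted from the reactant at its lowest located minimum.

How high is the climb? The calculation finds a 10.9 kcal/mol barrier in electronic energy above the reactant at its lowest located minimum at ωB97M-V/def2-TZVP//B3LYP-D3(BJ)/def2-SVP in the gas phase. The blind forecast of 30.0 kcal/mol for the barrier in electronic energy above the reactant at its lowest located minimum at ωB97M-V/def2-TZVP//B3LYP-D3(BJ)/def2-SVP in the gas phase lies 19.1 kcal/mol over the calculated value.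

I move on to the other kinds of energy. Zero-point energy is the vibrational energy that a molecule keeps even in its lowest vibrational state. With that term I reach an 8.9 kcal/mol barrier in electronic energy with zero-point energy above the reactant at its lowest located minimum at ωB97M-V/def2-TZVP//B3LYP-D3(BJ)/def2-SVP in the gas phase. Enthalpy comes next, as a 9.2 kcal/mol barrier in enthalpy above the reactant at its lowest located minimum at ωB97M-V/def2-TZVP//B3LYP-D3(BJ)/def2-SVP in the gas phase. For free energy I take an 8.5 kcal/mol barrier in free energy (harmonic, 1 atm) above the reactant at its lowest located minimum at ωB97M-V/def2-TZVP//B3LYP-D3(BJ)/def2-SVP in the gas phase. Treating the low modes differently, I get an 8.7 kcal/mol barrier in free energy (low modes after Grimme, 1 atm) above the reactant at its lowest located minimum at ωB97M-V/def2-TZVP//B3LYP-D3(BJ)/def2-SVP in the gas phase. The standard state is my last switch. The harmonic treatment there gives an 8.5 kcal/mol barrier in free energy (harmonic, 1 M) above the reactant at its lowest located minimum at ωB97M-V/def2-TZVP//B3LYP-D3(BJ)/def2-SVP in the gas phase. The Grimme treatment there gives an 8.7 kcal/mol barrier in free energy (low modes after Grimme, 1 M) above the reactant at its lowest located minimum at ωB97M-V/def2-TZVP//B3LYP-D3(BJ)/def2-SVP in the gas phase.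

Where does the step lead? The path ends with a reaction energy of -35.9 kcal/mol in electronic energy between the minima at the two ends of the path at ωB97M-V/def2-TZVP//B3LYP-D3(BJ)/def2-SVP in the gas phase. I also have a reaction energy of -34.2 kcal/mol in electronic energy between the minima at the two ends of the path at B3LYP-D3(BJ)/def2-SVP in the gas phase. I then note a reaction energy of -34.5 kcal/mol in electronic energy between the separate, relaxed molecules of the two sides at ωB97M-V/def2-TZVP//B3LYP-D3(BJ)/def2-SVP in the gas phase. The blind forecast of -42.0 kcal/mol for the reaction energy in electronic energy between the separate, relaxed molecules of the two sides at ωB97M-V/def2-TZVP//B3LYP-D3(BJ)/def2-SVP in the gas phase lies 7.5 kcal/mol under the calculated value.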